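Which bonds have to be made and which broken to get from left to right in `N#CC[N:3]=[N+:7]=[N-:9].CCO[C:5]#[CH:2]>>CCO[c:5]1[n:9][n:7][n:3](CC#N)[cH:2]1`? Two bonds form, N3-C2 and N9-C5, and no bond breaks outright.

The step drawn here, read from left to right, is a 1,3-dipolar cycloaddition of an azide to an alkyne.

What are the molecules on the two sides? The left side holds two. One is an azide with a chain of three nitrogens, N3, N7 and N9, with a formal positive charge on N7 and a formal negative charge on N9. The other is an alkyne whose triple bond joins C2 and C5. The right side holds one molecule, built on a five-membered ring of three nitrogens and two carbons.

What sits at the atoms that react? N3 carries a cyanomethyl group, and N9, at the other end of the chain, carries no substituent. C5 carries an ethoxy group through its oxygen, and C2 carries a single hydrogen. The bare end N9 meets the ethoxy-bearing C5, and the substituted end N3 meets the hydrogen-bearing C2.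

What becomes of the bonds that already join reacting atoms? C2-C5, drawn triple on the left, and N3-N7 and N7-N9, drawn double on the left, all stand as ring bonds on the right. The product as drawn carries no formal charges.

Energies, geometries and harmonic frequencies alike come from B3LYP-D3(BJ)/def2-SVP, gas phase; in this class two molecules become one; for both reaction energies the reactant side's energy is taken off the product side's: a difference between the separate, relaxed molecules of the two sides.

The electronic reaction energy of this step, -81.7 kcal/mol, becomes -76.7 kcal/mol with zero-point energy: the correction amounts to +5.0 kcal/mol.

Joining two molecules into one turns part of their free motion into vibrations; each vibration holds zero-point energy even at absolute zero, and the product side carries more of that energy.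

Over 22,029 computed steps of every class in which two molecules become one (up to 28 non-hydrogen atoms), the median of the corrections is +4.5 kcal/mol and four in five fall between +3.4 kcal/mol and +5.6 kcal/mol; for a similar step of a class not counted here: add 4.5 kcal/mol to its electronic reaction energy; margin 1.1 kcal/mol. That margin comes from the classes counted, most of them cycloadditions, and holds less often outside them.

Narrowed to this class (427 counted steps) the median correction is +4.9 kcal/mol and four in five fall between +4.3 kcal/mol and +5.3 kcal/mol; the step told here stands inside that range.

On a further step of the class the estimate of the reaction energy with zero-point energy is its electronic reaction energy plus 4.9 kcal/mol, give or take 0.6 kcal/mol, as far as that range reaches from the median; the margins told here describe the correction's spread, not the reaction energy's accuracy.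

For this step the count of molecules alone leads to -77.2 kcal/mol, the calculation to -76.7 kcal/mol: a gap of 0.5 kcal/mol, inside the count's margin of 1.1 kcal/mol.

With the class known, -81.7 kcal/mol plus 4.9 kcal/mol comes to -76.8 kcal/mol, which leaves 0.1 kcal/mol to the computed -76.7 kcal/mol, inside the class's margin of 0.6 kcal/mol; of the two the class's rule lands nearer.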